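`COc1cccc([C:5](=[CH2:1])[CH2:3][O:7][C:9](OC)=[S:4])c1>>COc1cccc([C:5]([CH2:1][S:4][C:9](OC)=[O:7])=[CH2:3])c1`

`CO[C:9]([O:7][CH2:3][C:5](Oc1ccccc1)=[CH2:1])=[S:4]>>CO[C:9](=[O:7])[S:4][CH2:1][C:5](Oc1ccccc1)=[CH2:3]`

One class holds both reactions shown: taken from left to right as drawn, either one is a [3,3] rearrangement of an O-allylic thiono compound to the S-allylic thiolo compound, drawn as one step.

One group separates the two structures: C5 bears a 3-methoxyphenyl ring in the 3-methoxyphenyl member, joined through a ring carbon, and a phenoxy group in the phenoxy member, joined through its oxygen atom. On the left-hand side of each reaction, C5 carries a terminal methylene, C1, by a double bond and a second methylene, C3, by a single bond; C3 is bonded to O7, and O7 to C9, which has a double bond to S4 and bears a methoxy group. On the right-hand side, the sulfur atom S4 links C9 to C1, the oxygen atom O7 is bonded to C9 alone, and C3 is the terminal methylene. The changes are alike in both members. S4-C1 forms and O7-C3 breaks. C9-O7 rises to a double bond and S4-C9 drops to a single bond. C3-C5 rises to a double bond and C5-C1 drops to a single bond. The varied group stands on C5 on each side, an atom whose bonds change, and next to C1 and C3; S4, O7 and C9 lie further off. The methoxy group of the 3-methoxyphenyl ring lies further off again, on the ring.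

Which member has the lower, that is the more negative, reaction energy is said only for differences above 1.0 kcal/mol; the four numbers rest on the structures optimised at B3LYP-D3(BJ)/def2-SVP; one definition serves both members: right-hand side less left-hand side, taken between the reactant and the product, each at its lowest located minimum; gas phase and electronic energy are common to the four reaction energies.

The 3-methoxyphenyl member's reaction energy at B3LYP/def2-SVP amounts to -14.1 kcal/mol, the phenoxy member's to -18.7 kcal/mol; the two differ by 4.6 kcal/mol, with the phenoxy member the lower.

At B3LYP-D3(BJ)/def2-SVP the reaction energy of the 3-methoxyphenyl member is -16.5 kcal/mol and that of the phenoxy member -15.0 kcal/mol: a difference of 1.5 kcal/mol, and the 3-methoxyphenyl member lies lower.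

On paper, the phenoxy member's reaction forwards and the 3-methoxyphenyl member's backwards add up to an exchange, whose energy is the phenoxy member's reaction energy less the 3-methoxyphenyl member's.

On going from B3LYP/def2-SVP to B3LYP-D3(BJ)/def2-SVP the reaction energy of the 3-methoxyphenyl member shifts by -2.4 kcal/mol, the one of the phenoxy member by +3.7 kcal/mol; the difference reads -4.6 kcal/mol at B3LYP/def2-SVP and +1.5 kcal/mol at B3LYP-D3(BJ)/def2-SVP and so changes by 6.1 kcal/mol.

For 143 pairs from 121 reactions of the class, 1.1 kcal/mol is the median size of a difference's change, 1.0 kcal/mol that of a reaction energy's shift; in eight pairs out of ten the change is 2.0 kcal/mol or less; a lower member can be named at B3LYP/def2-SVP in 73 pairs: at B3LYP-D3(BJ)/def2-SVP the same member is lower in 40, the other in 3, and the call is too close in 30; that count includes this pair.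

If a further pair from the class is to be judged, the difference at B3LYP/def2-SVP serves as the estimate at B3LYP-D3(BJ)/def2-SVP, to within 2.0 kcal/mol eight times out of ten; of the 73 ranked pairs the ranking survives in 40; here the difference is no steadier than a single reaction energy, whose median shift is 1.0 kcal/mol against 1.1 kcal/mol; the accuracy of either level is not what these counts test.

This pair: a change of 6.1 kcal/mol in the difference, outside the 2.0 kcal/mol that covers eight pairs in ten; and the lower reaction energy passes from the phenoxy member to the 3-methoxyphenyl member between B3LYP/def2-SVP and B3LYP-D3(BJ)/def2-SVP.

How often such an estimate holds was counted on some computed cases of the class; for further cases it may hold less often.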